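`C/[CH:8]=[N:3]/[C:7](C)(N)[CH:2]=O`

Take C8-C2, the bond that has to be made, and C7-C2, the bond that has to be broken, in `C/[CH:8]=[N:3]/[C:7](C)(N)[CH:2]=O>>C[CH:8](/[N:3]=[C:7](\C)N)[CH:2]=O`. The steps of its class are taken from two public data sets and computed anew: those in which the same pattern of bonds between the same elements forms, breaks and changes in order.

Now read the reactant with me. What is it? It is an open-chain imine: C8 carries a methyl group and one hydrogen and is double-bonded to N3. N3 has no hydrogen of its own and a single bond to C7. And what sits on C7? Four different partners: N3, a methyl group, an amino group and the formyl carbon C2. C7 holds no hydrogen, and the drawing gives it no configuration. C2 carries its hydrogen and its double bond to oxygen, and it is joined to the rest of the molecule through C7 alone.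

What has to change besides those two bonds? Look along the chain C8, N3, C7. In the same step, C7-N3 rises to a double bond and C8-N3 drops to a single bond. So the formyl group passes from C7 to C8 across N3, and its own atoms keep their bonds. No hydrogen changes its atom anywhere in this step. At the saddle point, C2, C7, N3 and C8 form a ring of four atoms.

What do you get? The product is an amidine with a new C8-C2 bond: C7 now bears the methyl group, the amino group and a double bond to N3, and C8 bears its methyl group, its hydrogen, N3 and the formyl group.

The geometries come from B3LYP-D3(BJ)/def2-SVP; the barriers, electronic energies in the gas phase, count from the minimum at the reactant end of the path. This step's barrier is 67.0 kcal/mol at M06-2X/def2-TZVP and 69.1 kcal/mol at ωB97M-V/def2-TZVP: it moves by +2.1 kcal/mol. That move has a median of +0.7 kcal/mol in its class (135 steps computed alike) and runs from -1.7 kcal/mol to +2.5 kcal/mol in eight of ten: this step lies inside that span. A next step of this class computed alike: its barrier at M06-2X/def2-TZVP plus the class's median, give or take 2.4 kcal/mol, is what to expect at ωB97M-V/def2-TZVP: it held in eight of ten or more of these steps. For this step the sum is 67.7 kcal/mol and the barrier at ωB97M-V/def2-TZVP 69.1 kcal/mol: 1.4 kcal/mol apart, within the allowance; with nothing added the two barriers lie 2.1 kcal/mol apart; this step is one of the 135 steps counted.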